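`C/[N:3]=[N+:5](\C)[N-:9]c1c(F)c(F)c(F)c(F)c1F.C[C:7]#[CH:8]`

Methyl groups sit on N3 and on N5 and a pentafluorophenyl ring sits on N9, the three nitrogens of the azimine on the left of this drawing: `C/[N:3]=[N+:5](\C)[N-:9]c1c(F)c(F)c(F)c(F)c1F.C[C:7]#[CH:8]>>C[N:3]1[N:5](C)[N:9](c2c(F)c(F)c(F)c(F)c2F)[CH:8]=[C:7]1C`. The azimine is an open chain with N5 in the middle and N3 and N9 at the ends. As drawn, N3 is double-bonded to N5, N5 carries a positive charge and N9 a negative one. The ring on N9 is a benzene ring joined to that nitrogen through one carbon, and each of its other five carbons bears a fluorine, two of them right next to the point of attachment. The partner is propyne, a terminal alkyne. Its triple bond joins C7, which bears a methyl group, to C8, which bears a hydrogen. Two bonds form between the molecules, one at each end of the nitrogen chain: N3-C7 forms from the methyl-bearing nitrogen to the methyl-bearing alkyne carbon, and N9-C8 forms from the nitrogen with the fluorinated ring to the alkyne carbon with the hydrogen. N3-N5 drops to a single bond and C7-C8 drops to a double bond. The new ring in the product has five atoms, three nitrogens and two carbons, and its nitrogens are neutral.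

46 reactions that we have computed ourselves make up a card (the numbers of one class's reactions, counted together) of this reaction's class: each is, as drawn, a 1,3-dipolar cycloaddition of an azimine to an alkyne; all of them pair an azimine that bears methyl groups on its middle nitrogen and one end nitrogen and a group on the other, with a terminal alkyne; for each the path counted is the one that bonds the substituted carbon of the alkyne to the methyl-bearing end nitrogen of the dipole; their size: 15 to 19 non-hydrogen atoms in all. Electronic energies throughout, at ωB97M-V/def2-TZVP//B3LYP-D3(BJ)/def2-SVP in the gas phase; barriers are measured from the separated molecules. The barriers on the card centre on a median of 13.3 kcal/mol and, for eight of ten, stay between 10.8 kcal/mol and 17.9 kcal/mol. Estimating each member by the median of all the others gives a mean absolute error of 2.4 kcal/mol, and 48% of the members come out within two kcal/mol. This reaction's own estimate, made without it, is 13.3 kcal/mol. 18.2 kcal/mol is the barrier from this reaction's own calculation. Held against the range that eight in ten of the card's barriers fill, this barrier lies over its upper end. The estimate stands 4.9 kcal/mol too low, which is larger than the 2.4 kcal/mol that the card errs by on the mean. At the saddle point, N3-C7 measures 2.08 Å to 2.27 Å in eight of ten of the card's reactions, 2.14 Å by the card's estimate and 2.08 Å in the calculation; N9-C8 measures 2.05 Å to 2.25 Å in eight of ten of the card's reactions, 2.16 Å by the card's estimate and 2.20 Å in the calculation. In the calculation N9-C8 is the longer of the two forming bonds; the estimate has them equally long to within 0.03 Å.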